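In `CC(Cl)=[C:6]=[O:9]` the central ketene carbon C6 carries O9 and is double-bonded to a carbon bearing a methyl group and a chlorine. In `CO[C:8](C)=[C:5]=O` the central ketene carbon C5 is double-bonded to C8, and C8 bears a methoxy group and a methyl group. The reaction as drawn is `CC(Cl)=[C:6]=[O:9].CO[C:8](C)=[C:5]=O>>CO[C@@:8]1(C)/[C:6](=C(/C)Cl)[O:9][C:5]1=O`. Two bonds form, C8-C6 and C5-O9. C8-C5 drops to a single bond, and C6-O9 drops to a single bond. C6 stays double-bonded to the carbon with the methyl group and the chlorine, and C5 keeps its own oxygen as a carbonyl group. As drawn, from left to right, this step is a [2+2] cycloaddition of two ketenes to a 4-alkylidene beta-lactone (the diketene type).

From the structures the forecaster reasoned, mistakenly, that the methoxy group would make C8 strongly nucleophilic; in fact a π donor pushes electron density towards the far carbon of the double bond, and C8 owes its nucleophilicity to the ketene's own polarisation. The forecaster argued that the chlorine would make C6 a better electrophile than an ordinary ketene carbon. Attack of C8 on C6 should therefore be the opening event, with negative charge gathering on O9 and positive charge at C5. Only then would O9 swing onto C5 and close the ring. The forecaster pictured this as a path in two stages under a single barrier. The forecaster reasoned that this push-pull pairing would make the charge-separated arrangement cheaper and the barrier from the complex of the two partners lower than for unsubstituted ketene dimerisation. The forecaster judged the transition state to be central, with the carbon-carbon bond partly formed and the oxygen-carbon bond still absent.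

Unless something else is named, an energy here is an electronic energy at B3LYP-D3(BJ)/def2-SVP in the gas phase, and a barrier is counted from the complex of the two partners. Bond orders are Wiberg bond orders in the IAO basis. The two bonds to watch along the path are C8-C6 and C5-O9. At 25% of the stretch of the path in which the bonds change the electronic energy at B3LYP-D3(BJ)/def2-SVP in the gas phase is 13.6 kcal/mol above the complex of the two partners, with C8-C6 at 2.20 Å (bond order 0.24), C5-O9 at 2.46 Å (0.07).

Where does the transition state lie? The transition state comes at 32% of the stretch of the path in which the bonds change. The blind forecast that the transition state would be central does not hold: judged by how far the bond changes have come at the transition state, 23% on average (under 40% early, over 60% late), the transition state is early; the per cent of the stretch says where it lies on the way, which is another measure.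

How high is the barrier? The calculation finds a barrier of 15.6 kcal/mol in electronic energy above the complex of the two partners at ωB97M-V/def2-TZVP//B3LYP-D3(BJ)/def2-SVP in the gas phase. The path's own energies give a barrier of 14.1 kcal/mol in electronic energy above the complex of the two partners at B3LYP-D3(BJ)/def2-SVP in the gas phase. The blind forecast of 17.0 kcal/mol for the barrier in electronic energy above the complex of the two partners at B3LYP-D3(BJ)/def2-SVP in the gas phase was 2.9 kcal/mol too high.

Do C8-C6 and C5-O9 change together or one after the other? The blind forecast that C8-C6 would change before C5-O9 along the path holds: along the path C5-O9 lags behind C8-C6. C8-C6 reaches half of its change at 41% of the stretch of the path in which the bonds change, and C5-O9 reaches half of its change at 63% of that stretch. As for the shape of the path, the blind forecast that the path would run in two stages does not hold: along the path the bonds change in one stage.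

The same two bonds, C8-C6 and C5-O9, come up once more. At 75% of the stretch of the path in which the bonds change the electronic energy at B3LYP-D3(BJ)/def2-SVP in the gas phase is 15.4 kcal/mol below the complex of the two partners, with C8-C6 at 1.59 Å (bond order 0.85), C5-O9 at 1.68 Å (0.67). The point at 75% of that stretch is not the path's end: its energy stands 25.1 kcal/mol above the minimum at the product end of the path. The calculation gives a reaction energy in electronic energy between the minima at the two ends of the path at B3LYP-D3(BJ)/def2-SVP in the gas phase that comes to -40.5 kcal/mol.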